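Four bonds have to change in `C[C@@H:6]1[O:3][CH:9]=[C:5]1c1ccoc1>>C/[CH:6]=[C:5](\c1ccoc1)[CH:9]=[O:3]`: O3-C6, O3-C9, C5-C6 and C9-C5. Which of them do you actually have to break? Only O3-C6: it breaks, and no new bond forms between atoms that were apart. The other three join the same pairs of atoms on both sides of the arrow and differ in order alone. So what happens to them? O3-C9 rises to a double bond, C5-C6 rises to a double bond, and C9-C5 drops to a single bond.

Now walk round the reactant, `C[C@@H:6]1[O:3][CH:9]=[C:5]1c1ccoc1`, with me. You have a four-membered ring of O3, C9, C5 and C6. O3 is bonded to C6 and to C9. C9 carries one hydrogen and is double-bonded to C5. C5 carries the furan ring, and a single bond links it to C6. C6 carries the methyl group and one hydrogen, and it is the one stereocentre in the molecule.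

What do you get when O3-C6 breaks? You get `C/[CH:6]=[C:5](/[CH:9]=[O:3])c1ccoc1`, an open chain. C9 and O3 are now the aldehyde group on C5. C5 keeps the furan ring. C6 keeps the methyl group and its hydrogen, and the stereocentre is gone. As drawn, the methyl group and the furan ring stand on the same side of the C5-C6 double bond. Notice that the furan ring appears unchanged on both sides of the arrow: none of its bonds is on your list.

You now have the whole change in front of you, from ring to chain. How high is the barrier to that opening?

No structure was relaxed in a solvent: each number there rests on single points at the gas-phase geometries and is set against the gas phase; energies are electronic, at B3LYP-D3(BJ)/def2-SVP, the barrier counted from the minimum at the reactant end of the path; 0.5 kcal/mol or less counts as about the same. The calculation finds a barrier of 23.5 kcal/mol in the gas phase for this ring opening. With the conductor-like model, acetonitrile lowers the barrier by 1.3 kcal/mol; toluene lowers it by 0.7 kcal/mol. With SMD, acetonitrile lowers the barrier by 1.1 kcal/mol; toluene lowers it by 0.5 kcal/mol: the second counts as about the same as in the gas phase. For each solvent the two continuum models, the conductor-like one and SMD, give barriers within 0.5 kcal/mol of each other. The charges are IAO charges. The labelled atoms are the ring oxygen O3 and the ring carbons C5, C6 and C9 as drawn in the reactant: O3-C6 breaks, O3-C9 and C5-C6 rise to double bonds, and C9-C5 drops to a single bond. At the transition state the labelled atoms bear 0.17 e more charge, signs aside, than at the reactant end of the path. Take 100 steps computed alike whose labelled atoms bear over 0.10 e more charge, signs aside, at the transition state: acetonitrile in the conductor-like model lowers the barrier in 64 of them, leaves it about the same in 20 and raises it in 16; this step is among the 64 with the lower barrier; in SMD acetonitrile lowers this step's barrier.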